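`Clc1ccc([N:9]=[N+:6]=[N-:1])cc1.CS(=O)(=O)[C:7](C)=[CH2:3]`

Two new bonds have to be made, N9-C7 and N1-C3, and as drawn none has to be broken. The reaction as drawn is `Clc1ccc([N:9]=[N+:6]=[N-:1])cc1.CS(=O)(=O)[C:7](C)=[CH2:3]>>CS(=O)(=O)[C@:7]1(C)[N:9](c2ccc(Cl)cc2)[N:6]=[N:1][CH2:3]1`. C7-C3 drops to a single bond. N9-N6 drops to a single bond as well. As drawn, from left to right, this step is a 1,3-dipolar cycloaddition of an azide to an alkene.

The azide partner is `[N-:1]=[N+:6]=[N:9]c1ccc(Cl)cc1`. Its three nitrogens form a chain: N9 carries the chlorinated benzene ring, N6 in the middle bears the formal positive charge, and N1 at the end bears the formal negative charge. The alkene partner is `[CH2:3]=[C:7](C)S(C)(=O)=O`. Its C7 carries a methyl group and the methylsulfonyl group, and C3 is a methylene end with two hydrogens. N9-C7 is thus a new bond on the substituted carbon, and N1-C3 is a new bond on the methylene end.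

The drawn product is `C[C@:7]1(S(C)(=O)=O)[CH2:3][N:1]=[N:6][N:9]1c1ccc(Cl)cc1`. Every atom of both partners reappears in it. It holds a ring of five atoms, running C7, N9, N6, N1, C3 and back to C7. In that ring N6 sits between N9 and N1, and C3 is joined to C7. The chlorinated benzene ring stays on N9, and the methyl and methylsulfonyl groups stay on C7.

What remains open is what the path does in energy and in the two new bonds. Unless the sentence names something else, read every energy as electronic energy at B3LYP-D3(BJ)/def2-SVP in the gas phase and every barrier as measured from the complex of the two partners. The bond orders are of Wiberg's kind, in the IAO basis and the charges are IAO charges. The path has a single stage.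

The atoms to watch along this path are N9 and C7 on one side and N1 and C3 on the other. At 26% of the stretch of the path in which the bonds change, the electronic energy at B3LYP-D3(BJ)/def2-SVP in the gas phase is 16.1 kcal/mol above the complex of the two partners, with N9-C7 at 2.34 Å (bond order 0.15), N1-C3 at 2.24 Å (0.20).

Where on this stretch does the transition state lie? The transition state comes at 45% of the stretch of the path in which the bonds change.

How high does it stand? The calculation finds a barrier that comes to 19.5 kcal/mol in electronic energy above the complex of the two partners at B3LYP-D3(BJ)/def2-SVP in the gas phase. Beside it stands a barrier that comes to 23.9 kcal/mol in electronic energy above the complex of the two partners at ωB97M-V/def2-TZVP//B3LYP-D3(BJ)/def2-SVP in the gas phase.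

And how far have N9-C7 and N1-C3 come in their bond orders at that point? At the transition state the two forming bonds stand, on average, at 38% of their change in bond order; under 40% counts as early and over 60% as late, so it is early; the per cent of the stretch measures something else, the place on the way.

The same two bonds, N1-C3 and N9-C7, are the ones to look at next. At 49% of the stretch of the path in which the bonds change, the electronic energy at B3LYP-D3(BJ)/def2-SVP in the gas phase is 19.2 kcal/mol above the complex of the two partners, with N9-C7 at 2.14 Å (bond order 0.36), N1-C3 at 1.94 Å (0.51). The point at 49% of that stretch is not the path's end: its energy stands 35.4 kcal/mol above the minimum at the product end of the path. The path as a whole has a reaction energy that comes to -16.2 kcal/mol in electronic energy between the minima at the two ends of the path at B3LYP-D3(BJ)/def2-SVP in the gas phase.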